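Look at what hangs on the reacting atoms. The reaction as drawn is `COC(=O)[C:7]#[N+:1][N-:8]C.C[C:6](C1CC1)=[CH2:4]>>COC(=O)[C:7]1=[N:1][N:8](C)[C@:6](C)(C2CC2)[CH2:4]1`. In the left-hand partner, C7 carries a methyl ester and sits on a triple bond to N1, which bears the formal plus charge; N8, next along the chain, bears the formal minus charge and a methyl group. The alkene partner has a methyl group and a cyclopropyl ring on C6, and C4 is a plain methylene end with only hydrogens on it.

As drawn, from left to right, this step is a 1,3-dipolar cycloaddition of a nitrile imine to an alkene.

Two bonds form, C7-C4 and N8-C6, and each joins an end of one partner to an end of the other. C4-C6 drops to a single bond. C7-N1 is drawn triple on the left and double on the right. The product holds a ring of five atoms, two of them nitrogens, with the ester still on C7 and the methyl and cyclopropyl groups both on C6. That much comes from the drawing. The height of the climb and the timing of the two new bonds have to come from the calculation.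

For the numbers, here the level is B3LYP-D3(BJ)/def2-SVP in the gas phase, energies are told in electronic energy and a barrier is measured from the complex of the two partners, save where something else is named. For the bonds, the bond orders are of Wiberg's kind, in the IAO basis and the charges are IAO charges.

The atoms to watch are C7 with C4 and N8 with C6. 2% into the stretch of the path in which the bonds change, the electronic energy at B3LYP-D3(BJ)/def2-SVP in the gas phase stands at 8.4 kcal/mol above the complex of the two partners; C7-C4 is 2.62 Å long (bond order 0.07), N8-C6 is 2.80 Å long (0.04).

Where does the transition state lie? The transition state lies at 23% of the stretch of the path in which the bonds change. What does it take to reach it? The calculation gives a barrier of 10.7 kcal/mol at B3LYP-D3(BJ)/def2-SVP in the gas phase, in electronic energy, above the complex of the two partners. Beside it stands a barrier of 13.2 kcal/mol at ωB97M-V/def2-TZVP//B3LYP-D3(BJ)/def2-SVP in the gas phase, in electronic energy, above the complex of the two partners. How much of the change in the two forming bonds has happened there? The two forming bonds have made 18% of their change in bond order at the transition state, on average: by that measure (under 40% early, over 60% late) it is early; where it lies on the way, in per cent of the stretch, is another measure.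

The path has a single stage. Do C7-C4 and N8-C6 change together or one after the other? Along the path N8-C6 lags behind C7-C4. How far along the stretch does each of them reach the midpoint of its change? C7-C4 has made half of its change by 39% of the stretch of the path in which the bonds change, and N8-C6 has made half of its change by 59% of that stretch.

Take C7-C4 and N8-C6 once more, with the methyl ester on C7 and the cyclopropyl ring on C6 still in place. 98% into the stretch of the path in which the bonds change, the electronic energy at B3LYP-D3(BJ)/def2-SVP in the gas phase stands at 42.1 kcal/mol below the complex of the two partners; C7-C4 is 1.52 Å long (bond order 0.99), N8-C6 is 1.69 Å long (0.83). The path goes on beyond the point at 98% of that stretch: the energy there is still 15.6 kcal/mol above the minimum at the product end of the path. The step comes with a reaction energy of -57.7 kcal/mol at B3LYP-D3(BJ)/def2-SVP in the gas phase, in electronic energy, between the minima at the two ends of the path.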